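`C[C@@:3]1(c2ccc([N+](=O)[O-])cc2)[CH2:7][CH:1]=[N:2]1>>C/[C:3](c1ccc([N+](=O)[O-])cc1)=[N:2]/[CH:1]=[CH2:7]`

`Cc1ccc([C@@:3]2(C)[CH2:7][CH:1]=[N:2]2)cc1>>Cc1ccc(/[C:3](C)=[N:2]\[CH:1]=[CH2:7])cc1`

The two reactions shown share their class: either one, taken from left to right as drawn, is a four-electron ring opening of a 1-azetine.

Both reactions start from the same core: a four-membered ring of C3, C7, C1 and N2, with C1 double-bonded to N2, C7 a methylene carbon, and a methyl group on C3. That ring compound stands on the left-hand side of the 4-nitrophenyl member and of the 4-methylphenyl member. The right-hand side of each holds an open chain, running from C7 through C1 and N2 to C3. The bond changes are the same in both reactions. The C7-C3 bond is lost, and that opens the ring. C7-C1 rises to a double bond, which leaves a vinyl group on nitrogen. N2-C3 rises to a double bond. C1-N2 drops to a single bond. One group is changed between the two: the 4-nitrophenyl member carries a 4-nitrophenyl group on C3, and the 4-methylphenyl member carries a 4-methylphenyl group there. On both sides of each reaction, that group is attached directly to C3, an atom whose bonds change. The nitro group and the methyl group that tell the two aryl rings apart stand further off, para to the ring carbon bonded to C3.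

A reaction energy is, for both members, the difference between the reactant and the product, each at its lowest located minimum, left-hand side subtracted from right-hand side; what is compared throughout is the electronic reaction energy at B3LYP-D3(BJ)/def2-SVP; the same structures, those optimised in the gas phase, are used in both media; lower means further towards the negative; at 1.0 kcal/mol or less apart, two reaction energies are too close to call. The 4-nitrophenyl member's reaction energy in the gas phase amounts to -8.6 kcal/mol, the 4-methylphenyl member's to -10.2 kcal/mol; the two differ by 1.6 kcal/mol, with the 4-methylphenyl member the lower. In a conductor-like polarizable continuum model of toluene, -8.4 kcal/mol is computed as the reaction energy of the 4-nitrophenyl member, -10.1 kcal/mol as that of the 4-methylphenyl member: a difference of 1.7 kcal/mol, and the 4-methylphenyl member lies lower. Subtracting the 4-nitrophenyl member's reaction energy from the 4-methylphenyl member's gives the energy of a formal exchange: the 4-methylphenyl member's reaction forwards, the 4-nitrophenyl member's backwards. As the medium changes, the 4-nitrophenyl member's reaction energy shifts by +0.2 kcal/mol, the 4-methylphenyl member's by +0.1 kcal/mol: the difference goes from -1.6 kcal/mol to -1.7 kcal/mol, a change of 0.1 kcal/mol. For 313 counted pairs from 264 reactions of the class, this change of medium shifts a reaction energy by 0.5 kcal/mol and the difference within a pair by 0.2 kcal/mol, median sizes; in eight pairs out of ten the difference changes by at most 0.5 kcal/mol; ranking is possible in the gas phase for 232 pairs: in the conductor-like model of toluene the ranking comes out the same in 225, opposite in none, too close to call in 7; this pair was itself counted for the class. Given a further pair from this class, the difference in the conductor-like model of toluene can be put equal to the one in the gas phase, a rule that is off by 0.5 kcal/mol or less eight times out of ten; of the 232 ranked pairs the ranking survives in 225; a difference changes by 0.2 kcal/mol in the median, a reaction energy on its own shifts by 0.5 kcal/mol: at least twice as much; agreement between the two settings is counted; the accuracy of the continuum model is a separate matter. The rule, applied to this pair, misses by 0.1 kcal/mol, within the 0.5 kcal/mol allowed; the ranking is the same both times: the 4-methylphenyl member lies lower in the gas phase and in the conductor-like model of toluene.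

How often such an estimate holds was counted on some computed cases of the class; for further cases it may hold less often.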